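We start at the board with the reaction as drawn: `C=C/[CH:4]=[C:1](/[C:7](=C)O)[NH2:9]>>C=C[CH:4]([C:7](=C)O)[C-:1]=[NH2+:9]`. Which carbon's charge changes most on the way to the transition state: the amino-bearing carbon of the diene chain, or the carbon of the enol group that migrates? The reactant is a conjugated amino diene that carries an enol group; in the product that group sits one carbon along the chain, next to the vinyl group, and a formally anionic carbon is doubly bonded to a cationic nitrogen. C7-C4 forms and C7-C1 breaks.

Reactant end of the path, transition state, product end: in that order, the labelled atoms' IAO charges, at B3LYP-D3(BJ)/def2-SVP, in e: N9 -0.48, -0.40, -0.33; C1 0.11, -0.06, -0.15; C7 0.21, 0.26, 0.25; C4 -0.22, -0.15, -0.15.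

C1 is the carbon that holds the amino group in the reactant, and in the calculation the largest shift toward negative charge among the labelled atoms on the way to the transition state is C1's: 0.17 e. By the transition state the larger part of the shift in charge on the labelled atoms has taken place.

Once more in the order reactant end of the path, transition state, product end, the bonds that change have these Wiberg orders (IAO basis, at B3LYP-D3(BJ)/def2-SVP): C7-C4 0.01, 0.71, 0.96; C7-C1 1.04, 0.61, 0.02; C1-N9 1.16, 1.37, 1.69; C1-C4 1.61, 1.14, 1.01.

C7 is the hydroxyl-bearing carbon of the enol group, the atom that both of these bonds share, and C4 is the chain carbon next to the vinyl group; we read that of the bonds that form or break, C7-C4, which forms, has come furthest at the transition state, 74% of its change in bond order, and C7-C1, which breaks, least, 42%. C7-C1 makes up 75% of the stretching of the two forming and breaking bonds in the transition state's imaginary mode (388i cm-1): the largest share. C1 is also the atom at which three of the changing bonds meet, namely the bond to the enol group, the bond to nitrogen N9 and the bond to its chain neighbour. The Wiberg orders of an atom's own changing bonds, summed at the reactant end of the path, then at the transition state, then at the product end: C1 (C7-C1, C1-N9 and C1-C4): 3.81, 3.12, 2.72, with a value at the transition state that is neither its lowest nor its highest by as much as 0.10. For this migration of the enol group along the chain the computed path has a 71.2 kcal/mol barrier in electronic energy above the minimum at the reactant end of the path at ωB97M-V/def2-TZVP//B3LYP-D3(BJ)/def2-SVP in the gas phase.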